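The groups next to the metal open this case, in which an iridium hydride complex meets a ketone bearing a fused heterocycle: `Cc1cc(=O)[nH]c2nc(C[C:5](c3ccccc3)=[O:3])nn12.[IrH+:4]<-1<-2<-3<-45(<-[cH]6[cH]4[cH]1[cH-]2[cH]63)<-[NH2:6]CC[N:2]5S(=O)(=O)C>>Cc1cc(=O)[nH]c2nc(C[C@H:5](c3ccccc3)[OH:3])nn12.[Ir+:4]<-1<-2<-3<-45(<-[cH]6[cH]4[cH-]1[cH]2[cH]63)[N:2](CC[NH:6]5)S(=O)(=O)C`. The ligands of Ir4 at the start include cyclopentadienyl and a mesylated ethylenediamine. The carbons of the ring on Ir4 each bear a hydrogen, the sulfonyl group sits on N2, the hydride H4 sits directly on Ir4, and N6 keeps its own hydrogen, H6, while an ethylene chain links N6 to N2 and forms a chelate ring with the metal. The charges drawn on the metal and on its ring cancel, and the complex is neutral. The energies and geometries were computed with OrbMol v2, which is a neural network potential. On the other partner, C5 carries the carbonyl oxygen O3, a phenyl ring and a methylene group, and that methylene joins a triazole ring fused to a pyrimidinone ring bearing a methyl group. As the drawing has it, C5-H4 and O3-H6 form while Ir4-H4 and N6-H6 break. The change drawn is a transfer of two hydrogens, one from iridium and one from nitrogen, to a carbonyl group. C5 ends as the carbon of a secondary alcohol, a stereocentre holding phenyl, methylene, O3 and the former H4, and Ir4 ends bonded to its ring and to N2 and N6.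

The drawing leaves several matters open. Do the partners stay together, or part at the end of the step? The two drawn molecules form one complex at the start and at the end. How do the phenyl ring and the ring on the metal stand relative to each other? In the arrangement computed, the aromatic ring on C5 faces the ring ligand of Ir4. Do the hydride and the proton travel in step, and how far has each gone at the saddle point? At the saddle point the hydride lies nearer to carbon than to the metal but still bridges both, and the proton is on the move.

The lengths at the three points give the detail. Ir4-H4 is 1.58 Å in the starting form and 1.89 Å at the top of the barrier, and N6-H6 passes from 1.02 Å in the starting form to 1.20 Å at the top of the barrier. At the top of the barrier C5-H4 is 1.23 Å, in the final form 1.10 Å, and in the final form O3-H6 measures 0.97 Å. In the starting form O3-C5 is 1.22 Å, at the top of the barrier 1.33 Å, in the final form 1.42 Å. In the starting form Ir4-N6 is 2.14 Å, at the top of the barrier 2.08 Å, in the final form 1.95 Å, and Ir4-N2 goes from 2.10 Å in the starting form to 2.06 Å at the top of the barrier and to 2.01 Å in the final form. The angle N6-H6-O3 measures 167° at the top of the barrier. No length is given for O3-H6 in the transition structure, where the method is less certain.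

OrbMol v2 imitates ωB97M-V/def2-TZVPD; a small network taught at this level on similar steps corrected its electronic energies. The electronic energies contain no zero-point energy, while a hydrogen moves in this step. The scale is gas-phase electronic energy, from the starting minimum. The step requires a climb of 22.6 kcal/mol to the saddle point. The start is one located arrangement of the partners, in one conformer, which need not be the lowest. That same saddle point then presents a barrier of 15.0 kcal/mol for the way back. Counted from the start, the final form is 7.6 kcal/mol higher. This is a single step of the cycle, from a complex taken as formed.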